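`C[CH:5](C)[N+:9](N)(CN)[O-:8]`

What sits on the reacting atoms, read straight off the drawing: N9 carries four groups, and C5 is the isopropyl carbon attached to it. The step as drawn is `C[CH:5](C)[N+:9](N)(CN)[O-:8]>>C[CH:5](C)[O:8][N:9](N)CN`. The class of this step gathers steps that start from one molecule, drawn from a public data set and recomputed at one level, in each of which, as here, a carbon-oxygen bond forms and a carbon-nitrogen bond breaks. The class takes in which changing bonds share an atom and leaves out all else in a structure; in size the members go up to 10 non-hydrogen atoms.

The reactant is one overall neutral molecule with two formal charges on neighbouring atoms: plus on N9, minus on O8. Around N9 stand O8, C5, an amino group and an aminomethyl group, whose methylene carbon is bonded to a second amino group. O8 is terminal, bonded to N9 alone. C5 bears one hydrogen and two methyl groups, and C5-N9 is its one bond to a heteroatom. In the reactant the three reacting atoms run as a chain, C5, N9, O8, with N9 in the middle. Two bonds change, and C5 is the atom they share: C5-N9 breaks and C5-O8 forms, in the same step. The product has the chain N9, O8, C5, with O8 in the middle. It carries no formal charges: O8 is now an uncharged oxygen with two neighbours, N9 an uncharged nitrogen with three, and C5 has oxygen as its heteroatom neighbour.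

Measured from the minimum at the reactant end of the path, the two barriers share one level, B3LYP-D3(BJ)/def2-SVP in the gas phase, which also gave geometries and harmonic frequencies; in this class one molecule passes through the saddle point. The energy that vibrations keep at absolute zero, the zero-point energy, differs between starting point and saddle point: that difference is added to the electronic barrier. -2.5 kcal/mol: that is the correction of this step, whose barrier is 60.9 kcal/mol in electronic energy and 58.4 kcal/mol with zero-point energy. Counted over 137 of the class's steps, the correction has a median of -2.1 kcal/mol; the middle four fifths reach from -2.7 kcal/mol to -0.9 kcal/mol; the step told here lies inside that range. The rule to carry over: electronic barrier less 2.1 kcal/mol gives the barrier with zero-point energy, within 1.2 kcal/mol for at least four in five counted steps. Applied here the rule yields 58.8 kcal/mol, the calculation 58.4 kcal/mol; that leaves 0.4 kcal/mol, which is inside the margin.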